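Which bonds have to be made, and which have to change, in `[CH:7]#[N+:3][NH-:4].C[Si](C)(C)[C:2](C)=[CH2:9]>>C[Si](C)(C)[C@@:2]1(C)[CH:7]=[N:3][NH:4][CH2:9]1`?

The step drawn here, read from left to right, is a 1,3-dipolar cycloaddition of a nitrile imine to an alkene.

Two bonds have to be made, C7-C2 and N4-C9, and neither of them exists in the separate molecules. C7-N3 is drawn as a triple bond on the left and as a double bond on the right. C2-C9 drops to a single bond.

The nitrile imine `[CH:7]#[N+:3][NH-:4]` is a chain of three heavy atoms. C7 stands at one end and carries one hydrogen. N3 stands in the middle, bears the formal positive charge and carries no hydrogen. N4 stands at the other end, bears the formal negative charge and carries one hydrogen. C7 and N4, the two ends of this chain, are the atoms that take up the new bonds.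

The alkene `C[Si](C)(C)[C:2](C)=[CH2:9]` has its double bond between C2 and C9. C9 is a methylene end with two hydrogens. C2 bears a methyl group and a trimethylsilyl group, which is attached to C2 through silicon, and C2 carries no hydrogen. As drawn, C7 joins the substituted carbon C2, and N4 joins the methylene end C9.

At the saddle point the reacting atoms C7, N3, N4, C9 and C2 form a ring of five atoms.

The product `C[Si](C)(C)[C@@:2]1(C)[CH:7]=[N:3][NH:4][CH2:9]1` holds a new five-membered ring and no formal charges. C2 is now a quaternary carbon, drawn with a defined configuration, and it bears the methyl and trimethylsilyl groups. C7 keeps its hydrogen, N4 keeps its hydrogen, and C9 is a ring methylene.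

Barriers from the separated molecules, in electronic energy, in the gas phase, on geometries optimised at B3LYP-D3(BJ)/def2-SVP.

At M06-2X/def2-TZVP this step's barrier is 9.2 kcal/mol, at ωB97M-V/def2-TZVP 7.7 kcal/mol: a move by -1.5 kcal/mol.

Eight of ten of the 173 steps of its class computed alike show a move between -1.7 kcal/mol and -0.7 kcal/mol, with a median of -1.2 kcal/mol: this step lies inside that span.

A next step of this class computed alike: its barrier at M06-2X/def2-TZVP plus the class's median, give or take 0.5 kcal/mol, is what to expect at ωB97M-V/def2-TZVP: it held in eight of ten or more of these steps.

This step's own sum, 8.0 kcal/mol, misses its barrier at ωB97M-V/def2-TZVP by 0.3 kcal/mol: within the allowance; without the median added the miss is 1.5 kcal/mol; this step is itself among the 173 steps counted.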